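`Brc1ccc(-c2ccc[n:2][c:3]2[N:6]=[N+:8]=[N-:1])cc1`

Notes to self on an azide next to a ring nitrogen. The azide chain N6, N8, N1 sits on C3, with N6 as the attached end and N1 as the free terminal nitrogen. C3 is a carbon of the pyridine ring and is bonded directly to the ring nitrogen N2. On the other side of C3, the neighbouring ring carbon carries a phenyl ring with bromine at its para position. As drawn, N8 has a formal positive charge and N1 a formal negative one, and the product has neither.

The reaction as drawn: `Brc1ccc(-c2ccc[n:2][c:3]2[N:6]=[N+:8]=[N-:1])cc1>>Brc1ccc(-c2ccc[n:2]3[n:1][n:8][n:6][c:3]23)cc1`

As drawn, from left to right, this step is an azide-tetrazole ring closure.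

No atom leaves, so the two sides are isomers. One bond forms as drawn: N2-N1. That bond closes a five-membered ring of N2, N1, N8, N6 and C3, fused to the pyridine ring through the N2-C3 edge.

The saddle point and the minima on both sides were optimised at B3LYP-D3(BJ)/def2-SVP. Every other level here is a single point on those geometries. How high is the barrier to bringing N1 onto N2? What does each of the other levels give for it, and how far does each number stand from the one at the geometry's own level? Where does the product come out against the reactant?

Energies are given in electronic energy at B3LYP-D3(BJ)/def2-SVP in the gas phase, unless something else is named, and a barrier is counted from the reactant at its lowest located minimum.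

For the climb to the saddle point, the calculation finds a barrier in electronic energy above the reactant at its lowest located minimum at B3LYP-D3(BJ)/def2-SVP in the gas phase that comes to 19.4 kcal/mol. Now the single points, one functional after another and, within each, one basis set after another. The opening single point yields a barrier in electronic energy above the reactant at its lowest located minimum at M06-2X/6-31G(d)//B3LYP-D3(BJ)/def2-SVP in the gas phase that comes to 20.5 kcal/mol. The next one yields a barrier in electronic energy above the reactant at its lowest located minimum at M06-2X/def2-TZVP//B3LYP-D3(BJ)/def2-SVP in the gas phase that comes to 22.9 kcal/mol. Then comes a barrier in electronic energy above the reactant at its lowest located minimum at PBE0-D3(BJ)/def2-TZVP//B3LYP-D3(BJ)/def2-SVP in the gas phase that comes to 19.3 kcal/mol. After that there is a barrier in electronic energy above the reactant at its lowest located minimum at ωB97X-D/def2-SVP//B3LYP-D3(BJ)/def2-SVP in the gas phase that comes to 21.1 kcal/mol. The last single point brings a barrier in electronic energy above the reactant at its lowest located minimum at ωB97X-D/def2-TZVP//B3LYP-D3(BJ)/def2-SVP in the gas phase that comes to 21.3 kcal/mol.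

Now the two sides of the step, with the levels in the same order. The starting value is a reaction energy in electronic energy between the separate, relaxed molecules of the two sides at B3LYP-D3(BJ)/def2-SVP in the gas phase that comes to -1.4 kcal/mol. The opening pair of single points then yields a reaction energy in electronic energy between the separate, relaxed molecules of the two sides at M06-2X/6-31G(d)//B3LYP-D3(BJ)/def2-SVP in the gas phase that comes to -6.9 kcal/mol and a reaction energy in electronic energy between the separate, relaxed molecules of the two sides at M06-2X/def2-TZVP//B3LYP-D3(BJ)/def2-SVP in the gas phase that comes to -3.9 kcal/mol. The next single point brings a reaction energy in electronic energy between the separate, relaxed molecules of the two sides at PBE0-D3(BJ)/def2-TZVP//B3LYP-D3(BJ)/def2-SVP in the gas phase that comes to -6.5 kcal/mol. The closing pair has a reaction energy in electronic energy between the separate, relaxed molecules of the two sides at ωB97X-D/def2-SVP//B3LYP-D3(BJ)/def2-SVP in the gas phase that comes to -4.9 kcal/mol and a reaction energy in electronic energy between the separate, relaxed molecules of the two sides at ωB97X-D/def2-TZVP//B3LYP-D3(BJ)/def2-SVP in the gas phase that comes to -4.7 kcal/mol.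

Back to the barrier, for the distance of each level from the geometry's own number, in that order again. To begin, set against B3LYP-D3(BJ)/def2-SVP, M06-2X/6-31G(d)//B3LYP-D3(BJ)/def2-SVP raises the barrier, counted from the reactant at its lowest located minimum, by 1.1 kcal/mol, both in electronic energy in the gas phase. Next, set against B3LYP-D3(BJ)/def2-SVP, M06-2X/def2-TZVP//B3LYP-D3(BJ)/def2-SVP raises the barrier, counted from the reactant at its lowest located minimum, by 3.5 kcal/mol, both in electronic energy in the gas phase. Then, set against B3LYP-D3(BJ)/def2-SVP, PBE0-D3(BJ)/def2-TZVP//B3LYP-D3(BJ)/def2-SVP moves the barrier, counted from the reactant at its lowest located minimum, by 0.1 kcal/mol, which counts as about the same, both in electronic energy in the gas phase. The fourth single point: set against B3LYP-D3(BJ)/def2-SVP, ωB97X-D/def2-SVP//B3LYP-D3(BJ)/def2-SVP raises the barrier, counted from the reactant at its lowest located minimum, by 1.7 kcal/mol, both in electronic energy in the gas phase. And to close the set, set against B3LYP-D3(BJ)/def2-SVP, ωB97X-D/def2-TZVP//B3LYP-D3(BJ)/def2-SVP raises the barrier, counted from the reactant at its lowest located minimum, by 1.9 kcal/mol, both in electronic energy in the gas phase.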